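`CC1(N)C[N:5]=[CH:6]1.C[CH:7]=[CH2:2]`

C6-C2 and C7-N5 are the two bonds to be made in `CC1(N)C[N:5]=[CH:6]1.C[CH:7]=[CH2:2]>>CC1(N)C[N:5]2[CH:6]1[CH2:2][CH:7]2C`. Sorted by what happens to the bonds, this step stands with steps that start from two molecules, from a public data set, recomputed alike, in which likewise a carbon-carbon bond forms, a carbon-nitrogen bond forms, a carbon-carbon double bond becomes a single bond and a carbon-nitrogen double bond becomes a single bond. Of a structure only the changing bonds, and which of them have an atom in common, decide on membership; 10 non-hydrogen atoms is the largest member's size. One reactant, `CC1(N)[CH:6]=[N:5]C1`, is a four-membered cyclic imine. Its ring consists of N5, C6, a quaternary carbon and a methylene group. The quaternary carbon carries a methyl group and an amino group and is bonded to C6, while the ring methylene is bonded to N5. C6 bears one hydrogen and is doubly bonded to N5. The other reactant, `[CH2:2]=[CH:7]C`, is propene: C2 is its methylene end, and C7 bears one hydrogen and the methyl group. C6-C2 forms between the imine carbon and the methylene end of the alkene. C7-N5 forms between the methyl-bearing alkene carbon and the imine nitrogen. C7-C2 drops to a single bond, and C6-N5 drops to a single bond. At the saddle point the reacting atoms form a ring of four atoms. New in the product, `C[CH:7]1[CH2:2][CH:6]2[N:5]1CC2(C)N`, is another four-membered ring, which shares C6-N5 with the original ring. N5 now bears three carbons, C6 bears N5, two carbons and its hydrogen, C2 is a ring methylene, and C7 bears N5, C2, the methyl group and its hydrogen. Counted from the separated molecules: electronic energies, gas phase, geometries from B3LYP-D3(BJ)/def2-SVP throughout. -0.6 kcal/mol: by so much this step's barrier moves from M06-2X/def2-TZVP, 65.2 kcal/mol, to ωB97M-V/def2-TZVP, 64.6 kcal/mol. In its class, 85 steps computed alike, the same change comes to -1.0 kcal/mol in the median and to between -2.0 kcal/mol and -0.4 kcal/mol in eight of ten: this step lies inside that span. The barrier at ωB97M-V/def2-TZVP of a next step computed alike is estimated by its barrier at M06-2X/def2-TZVP with the class's median added, give or take 1.0 kcal/mol: eight of ten or more of the counted steps lay inside. 0.6 kcal/mol is this step's miss with nothing added, 0.4 kcal/mol its miss with the median added (65.2 kcal/mol gives 64.2 kcal/mol, against 64.6 kcal/mol at ωB97M-V/def2-TZVP); the second is within the allowance. This step is one of the 85 steps counted.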